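`[CH2:5]=[N+:6]=[N-:9].CCOC(=O)[C:4]1=[CH:3]CCCC1`

The ester group sits directly on C4 of the ring alkene `CCOC(=O)[C:4]1=[CH:3]CCCC1`, and C4 is one end of the double bond C4-C3. The other end, C3, carries a single hydrogen. Both carbons belong to a six-membered ring, and C4 has three carbon neighbours. The partner, `[CH2:5]=[N+:6]=[N-:9]`, has three atoms in a row: the methylene end C5, the central N6 and the terminal N9. It carries a formal plus charge on N6 and a formal minus charge on N9.

Which ends can meet which? The partner can add across the double bond in two orientations, and each orientation closes a five-membered ring fused to the six-membered one. One of them is drawn here: `[CH2:5]=[N+:6]=[N-:9].CCOC(=O)[C:4]1=[CH:3]CCCC1>>CCOC(=O)[C@@:4]12CCCC[C@@H:3]1[N:9]=[N:6][CH2:5]2`. In this path C5-C4 forms and N9-C3 forms, and its name is ethoxycarbonyl-bearing carbon at carbon. The other is drawn here: `[CH2:5]=[N+:6]=[N-:9].CCOC(=O)[C:4]1=[CH:3]CCCC1>>CCOC(=O)[C@:4]12CCCC[C@H:3]1[CH2:5][N:6]=[N:9]2`. In this path C5-C3 forms and N9-C4 forms, and its name is ethoxycarbonyl-bearing carbon at nitrogen. In each path two bonds form, C4-C3 drops to a single bond and C5-N6 drops to a single bond.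

What might the structures alone lead one to expect of the two orientations? The forecaster reasoned that the ester group would polarise the double bond and leave C3 depleted of electron density. It reasoned that the dipole would have its largest filled-orbital coefficient on C5 and that N9 would be its electrophilic end. The forecaster expected that C5 would therefore seek C3 and that N9 would seek C4. The forecaster thought that C4 would be the poorer site for the carbon end since it should become quaternary in that product. The forecaster judged that both arguments would point the same way. The forecaster expected that the ethoxycarbonyl-bearing carbon at nitrogen path would have the lower barrier, and it expected a clear gap between the two.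

Unless something else is named, barriers are counted from the separated molecules and given in electronic energy, in the gas phase, at ωB97M-V/def2-TZVP//B3LYP-D3(BJ)/def2-SVP. As to the two barriers, the blind forecast that the ethoxycarbonyl-bearing carbon at nitrogen path would have the lower barrier holds: the barrier in electronic energy above the separated molecules at ωB97M-V/def2-TZVP//B3LYP-D3(BJ)/def2-SVP in the gas phase on the ethoxycarbonyl-bearing carbon at carbon path, 17.4 kcal/mol, is higher than that on the ethoxycarbonyl-bearing carbon at nitrogen path, 13.8 kcal/mol. The blind forecast of 4.0 kcal/mol for the gap by which the ethoxycarbonyl-bearing carbon at nitrogen path would lie below the other, both barriers taken in electronic energy above the separated molecules at ωB97M-V/def2-TZVP//B3LYP-D3(BJ)/def2-SVP in the gas phase, came out 0.4 kcal/mol too large, which counts as a hit.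

What do the two transition states look like? By bond order is meant the Wiberg bond order in the IAO basis, by charge the IAO charge, at B3LYP-D3(BJ)/def2-SVP. At both, the reacting atoms form a ring of five atoms and the ester is s-cis. Take the pairing of C5 with C4. The saddle point there shows lengths of 2.24 Å for C5-C4 and 2.15 Å for N9-C3 at the transition state of the ethoxycarbonyl-bearing carbon at carbon path. At the transition state of the ethoxycarbonyl-bearing carbon at carbon path, N9-C3 and C5-C4 are about equally far along. Now the pairing of C5 with C3. Its saddle point shows lengths of 2.11 Å for C5-C3 and 2.46 Å for N9-C4 at the transition state of the ethoxycarbonyl-bearing carbon at nitrogen path. At the transition state of the ethoxycarbonyl-bearing carbon at nitrogen path, N9-C4 is less advanced than C5-C3. Where does each saddle point stand along its path? The transition state is early in both paths.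

What is the gap between the two paths? The barrier in electronic energy above the separated molecules at ωB97M-V/def2-TZVP//B3LYP-D3(BJ)/def2-SVP in the gas phase of the ethoxycarbonyl-bearing carbon at nitrogen path lies 3.6 kcal/mol below that of the ethoxycarbonyl-bearing carbon at carbon path. The ethoxycarbonyl-bearing carbon at nitrogen path is favoured over the ethoxycarbonyl-bearing carbon at carbon path, of the paths computed.

Do the charges set the two saddle points apart? The two paths are about the same in the charge on C5 and the charge on N9, all at the transition state. What remains to compare are the two ring carbons C3 and C4. With C5 bonding to C4, the saddle point shows C4 with a charge of -0.07 e at the transition state of the ethoxycarbonyl-bearing carbon at carbon path and C3 with a charge of -0.13 e. With C5 bonding to C3, it shows C4 with a charge of -0.10 e at the transition state of the ethoxycarbonyl-bearing carbon at nitrogen path and C3 with a charge of -0.11 e.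

Beyond the saddle points stand the two fused products, `CCOC(=O)[C@@]12CCCC[C@@H]1N=NC2` and `CCOC(=O)[C@]12CCCC[C@H]1CN=N2`. The reaction energy in electronic energy between the separate, relaxed molecules of the two sides at ωB97M-V/def2-TZVP//B3LYP-D3(BJ)/def2-SVP in the gas phase on the ethoxycarbonyl-bearing carbon at carbon path, -36.7 kcal/mol, is lower than that on the ethoxycarbonyl-bearing carbon at nitrogen path, -34.2 kcal/mol.

One further pair of barriers remains. The barrier in electronic energy above the separated molecules at B3LYP-D3(BJ)/def2-SVP in the gas phase on the ethoxycarbonyl-bearing carbon at carbon path, 14.1 kcal/mol, is higher than that on the ethoxycarbonyl-bearing carbon at nitrogen path, 9.9 kcal/mol.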